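Question: for the step `C[C:1](C)=[N+:2]=[N-:6].O=[N+]([O-])c1cccc(C[C:8]#[CH:5])c1>>C[C:1]1(C)[N:2]=[N:6][C:8](Cc2cccc([N+](=O)[O-])c2)=[CH:5]1`, how high is the barrier at each level of theory, and what does each change of level do to that number?

The ring in which the bonds change has five atoms at the saddle point: C1, N2, N6, C8 and C5. In the drawn reactants, C1 carries two methyl groups and a double bond to N2, and N6 stands at the end of that chain. C8 and C5 are the alkyne carbons: C5 bears a hydrogen, and C8 bears a methylene group leading to a benzene ring with a nitro group in the meta position. Two bonds form, C1-C5 and N6-C8, so the chain closes onto the alkyne. C1-N2 drops to a single bond, and C5-C8, drawn triple, ends as a double bond. The step drawn here, read from left to right, is a 1,3-dipolar cycloaddition of a diazo compound to an alkyne.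

The saddle point and the minima on both sides were optimised at B3LYP-D3(BJ)/def2-SVP, and every other level here is a single point on those geometries. How high is the barrier at the level of the geometry? Which way does each other level shift it, and by how much? What do the same levels give for the energy between the two sides? What follows is electronic energy at B3LYP-D3(BJ)/def2-SVP in the gas phase, with each barrier counted from the separated molecules, wherever nothing else is named.

Take the shifts before the barriers, beginning with a change of basis set alone: from B3LYP-D3(BJ)/def2-SVP to B3LYP-D3(BJ)/def2-TZVP//B3LYP-D3(BJ)/def2-SVP the barrier, counted from the separated molecules, rises by 2.7 kcal/mol; both barriers are in electronic energy in the gas phase. Now the functional changes as well as the basis set: from B3LYP-D3(BJ)/def2-SVP to PBE0-D3(BJ)/def2-TZVP//B3LYP-D3(BJ)/def2-SVP the barrier, counted from the separated molecules, rises by 1.6 kcal/mol; both barriers are in electronic energy in the gas phase. The same basis set also serves the next level: from B3LYP-D3(BJ)/def2-SVP to M06-2X/def2-TZVP//B3LYP-D3(BJ)/def2-SVP the barrier, counted from the separated molecules, rises by 5.6 kcal/mol; both barriers are in electronic energy in the gas phase. The final level differs in functional and basis set alike: from B3LYP-D3(BJ)/def2-SVP to ωB97X-D/6-311+G(d,p)//B3LYP-D3(BJ)/def2-SVP the barrier, counted from the separated molecules, rises by 4.0 kcal/mol; both barriers are in electronic energy in the gas phase.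

The barriers themselves stand in the same order. The calculation starts from a barrier that comes to 6.9 kcal/mol in electronic energy above the separated molecules at B3LYP-D3(BJ)/def2-SVP in the gas phase. The change of basis set brings a barrier that comes to 9.6 kcal/mol in electronic energy above the separated molecules at B3LYP-D3(BJ)/def2-TZVP//B3LYP-D3(BJ)/def2-SVP in the gas phase. The next entry is a barrier that comes to 8.5 kcal/mol in electronic energy above the separated molecules at PBE0-D3(BJ)/def2-TZVP//B3LYP-D3(BJ)/def2-SVP in the gas phase. After it comes a barrier that comes to 12.5 kcal/mol in electronic energy above the separated molecules at M06-2X/def2-TZVP//B3LYP-D3(BJ)/def2-SVP in the gas phase. The series closes with a barrier that comes to 10.9 kcal/mol in electronic energy above the separated molecules at ωB97X-D/6-311+G(d,p)//B3LYP-D3(BJ)/def2-SVP in the gas phase.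

Now the two ends of the step. The product `C[C:1]1(C)[CH:5]=[C:8](Cc2cccc([N+](=O)[O-])c2)[N:6]=[N:2]1` has both methyl groups on C1 and the methylene group on C8. Its formation from the two reactants carries a reaction energy that comes to -57.9 kcal/mol in electronic energy between the separate, relaxed molecules of the two sides at B3LYP-D3(BJ)/def2-SVP in the gas phase. With the change of basis set, the step has a reaction energy that comes to -53.0 kcal/mol in electronic energy between the separate, relaxed molecules of the two sides at B3LYP-D3(BJ)/def2-TZVP//B3LYP-D3(BJ)/def2-SVP in the gas phase. The next entry is a reaction energy that comes to -62.9 kcal/mol in electronic energy between the separate, relaxed molecules of the two sides at PBE0-D3(BJ)/def2-TZVP//B3LYP-D3(BJ)/def2-SVP in the gas phase. After it the step shows a reaction energy that comes to -55.8 kcal/mol in electronic energy between the separate, relaxed molecules of the two sides at M06-2X/def2-TZVP//B3LYP-D3(BJ)/def2-SVP in the gas phase. The series ends on a reaction energy that comes to -61.7 kcal/mol in electronic energy between the separate, relaxed molecules of the two sides at ωB97X-D/6-311+G(d,p)//B3LYP-D3(BJ)/def2-SVP in the gas phase.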